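I start at the reactant end, with every bond still as drawn. One partner is `N#C[C:5]#[N+:8][O-:3]`. It has a cyano group on C5, then N8, which carries the formal positive charge, then O3, which carries the negative one. The other partner is `O=C1CCC[CH:9]=[C:1]1F`. That is a six-membered ring with a ketone. C1 sits next to the carbonyl carbon and holds the fluorine. C9 is its double-bond neighbour and holds a hydrogen.

Now the product, `N#C[C:5]1=[N:8][O:3][C@H:9]2CCCC(=O)[C@@:1]12F`. I compare atom by atom. C5 is joined to C1. O3 is joined to C9. So two bonds form: C5-C1 forms and O3-C9 forms. Nothing is marked as breaking. The triple bond C5-N8 drops to a double bond. C1-C9 drops to a single bond. The new ring holds C5, N8, O3, C9 and C1, five atoms, and it shares the C1-C9 edge with the carbocycle. The fluorine stays on C1, the cyano group stays on C5.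

That fixes the bookkeeping. I write down my questions. How high is the climb? Where on the path does the saddle point lie? Is there one stage, or is there a stop on the way? How far has each of the two new bonds come at each point I look at?

I need conventions before any number. For the energies, what follows is electronic energy at B3LYP-D3(BJ)/def2-SVP in the gas phase wherever nothing else is named, with each barrier counted from the complex of the two partners. For the rest, the charges are IAO charges and the bond orders are of Wiberg's kind, in the IAO basis.

I walk forward. On the way up I watch the two gaps, from C5 to C1 and from O3 to C9. In the calculation, at 25% of the stretch of the path in which the bonds change the electronic energy at B3LYP-D3(BJ)/def2-SVP in the gas phase is 18.3 kcal/mol above the complex of the two partners, with C5-C1 at 2.30 Å (bond order 0.19), O3-C9 at 2.32 Å (0.18).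

Next question: where is the top? The computed path answers that the transition state lies at 32% of the stretch of the path in which the bonds change. On the position, judged by how far the bond changes have come, the transition state is early. As for stops on the way, the path has a single stage.

Now the height. The saddle point stands for an 18.8 kcal/mol barrier in electronic energy above the complex of the two partners at B3LYP-D3(BJ)/def2-SVP in the gas phase. A second treatment of the same geometries yields a 20.2 kcal/mol barrier in electronic energy above the complex of the two partners at ωB97M-V/def2-TZVP//B3LYP-D3(BJ)/def2-SVP in the gas phase.

I go over the top. Each new bond has a midpoint of its own change, and I want both. For the carbon-carbon contact, C5-C1 reaches half of its change at 47% of the stretch of the path in which the bonds change. For the oxygen-carbon contact, O3-C9 reaches half of its change at 53% of that stretch.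

One more stop, on the product side. I look at the same two distances again, and at the energy against my zero. There, at 76% of the stretch of the path in which the bonds change the electronic energy at B3LYP-D3(BJ)/def2-SVP in the gas phase is 4.6 kcal/mol below the complex of the two partners, with C5-C1 at 1.70 Å (bond order 0.81), O3-C9 at 1.88 Å (0.65).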